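`CC(C)[N:5]=[N+:2]=[N-:6].CCS(=O)(=O)[C:7]#[N:4]`

The bonds that have to be made are N5-C7 and N6-N4, in the step `CC(C)[N:5]=[N+:2]=[N-:6].CCS(=O)(=O)[C:7]#[N:4]>>CCS(=O)(=O)[c:7]1[n:5](C(C)C)[n:2][n:6][n:4]1`. Nothing has to be broken: N2-N6 and C7-N4 are both still there as ring bonds in the product. N5 carries the isopropyl group and C7 carries the ethylsulfonyl group. N6 is the free end of the azide, and N4 is the nitrogen of the cyano group. The two ends of the azide join the two atoms of the cyano group, and a five-membered ring of C7, N5, N2, N6 and N4 closes. The step drawn here, read from left to right, is a 1,3-dipolar cycloaddition of an organic azide to a nitrile.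

Which level of theory gave the structures? The saddle point and the minima on both sides were optimised at B3LYP-D3(BJ)/def2-SVP in the gas phase. The two other levels here, ωB97X-D/def2-SVP and ωB97X-D/def2-TZVP, are single-point energies on those same structures.

What does each of these two levels do to the barrier, and by how much? What follows is electronic energy at B3LYP-D3(BJ)/def2-SVP in the gas phase wherever nothing else is named, with each barrier counted from the separated molecules. Take the level with the same basis set as the geometry's own. Going from B3LYP-D3(BJ)/def2-SVP to ωB97X-D/def2-SVP//B3LYP-D3(BJ)/def2-SVP, in electronic energy in the gas phase, raises the barrier, counted from the separated molecules, by 3.7 kcal/mol. Now the level that differs in basis set as well. Going from B3LYP-D3(BJ)/def2-SVP to ωB97X-D/def2-TZVP//B3LYP-D3(BJ)/def2-SVP, in electronic energy in the gas phase, raises the barrier, counted from the separated molecules, by 11.6 kcal/mol.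

How high is the barrier itself at each of the three levels? Keeping the structures of the saddle point and of the minima on both sides as B3LYP-D3(BJ)/def2-SVP gave them, the barrier in electronic energy above the separated molecules in the gas phase is 4.1 kcal/mol at B3LYP-D3(BJ)/def2-SVP, 7.8 kcal/mol at ωB97X-D/def2-SVP and 15.7 kcal/mol at ωB97X-D/def2-TZVP.

And what separates the two sides of the step once the ring has closed? The drawn step carries a reaction energy in electronic energy between the separate, relaxed molecules of the two sides at B3LYP-D3(BJ)/def2-SVP in the gas phase that comes to -45.3 kcal/mol. Beside it stands a reaction energy in electronic energy between the separate, relaxed molecules of the two sides at ωB97X-D/def2-SVP//B3LYP-D3(BJ)/def2-SVP in the gas phase that comes to -51.0 kcal/mol. Then comes a reaction energy in electronic energy between the separate, relaxed molecules of the two sides at ωB97X-D/def2-TZVP//B3LYP-D3(BJ)/def2-SVP in the gas phase that comes to -41.8 kcal/mol.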